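Which alkyne carbon of `C#CC(C)(C)C(F)(F)F` ends up bonded to the carbonyl carbon of `O=C=C(Cl)Cl`: the one bearing hydrogen or the one bearing the substituent?

Good question, and it is a fork with one shared start. Both paths begin from the same two molecules and join the same four atoms; what differs is the pairing. Let us put labels on them. In `O=[C:5]=[C:4](Cl)Cl` the carbonyl carbon is C5 and the carbon with the two chlorines is C4. In `CC(C)(C(F)(F)F)[C:9]#[CH:2]` the terminal carbon, with its hydrogen, is C2, and C9 is the alkyne carbon joined to the carbon that holds two methyl groups and the trifluoromethyl group.

One pairing is the unsubstituted carbon to carbonyl carbon path, drawn `O=[C:5]=[C:4](Cl)Cl.CC(C)(C(F)(F)F)[C:9]#[CH:2]>>CC(C)(C(F)(F)F)[C:9]1=[CH:2][C:5](=O)[C:4]1(Cl)Cl`. Here C5-C2 forms and C4-C9 forms. The other is the substituted carbon to carbonyl carbon path, drawn `O=[C:5]=[C:4](Cl)Cl.CC(C)(C(F)(F)F)[C:9]#[CH:2]>>CC(C)(C(F)(F)F)[C:9]1=[CH:2][C:4](Cl)(Cl)[C:5]1=O`. There C5-C9 forms and C4-C2 forms. Each product holds a four-membered ring. On each path C4-C5 drops to a single bond and C2-C9 drops to a double bond. The product `CC(C)(C1=CC(=O)C1(Cl)Cl)C(F)(F)F` has the ring carbon with hydrogen beside the carbonyl group, and the product `CC(C)(C1=CC(Cl)(Cl)C1=O)C(F)(F)F` has the ring carbon with the substituent beside it.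

Several things are open at this point. How far has each new bond come at the transition state? How high is each barrier, counted from the shared start? Does anything set the two paths apart?

One convention to have in hand for the first of these: bond orders are Wiberg bond orders in the IAO basis, at B3LYP-D3(BJ)/def2-SVP.

Take the pairing of C5 with C2 and C4 with C9. Its optimised transition state has 2.87 Å for C4-C9 and 1.78 Å for C5-C2 at the transition state of the unsubstituted carbon to carbonyl carbon path.

Now the pairing of C5 with C9 and C4 with C2. Here the optimised structure shows 2.81 Å for C4-C2 and 1.77 Å for C5-C9 at the transition state of the substituted carbon to carbonyl carbon path.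

Next comes the height of each barrier. Unless something else is named, barriers are counted from the separated molecules and given in electronic energy, in the gas phase, at ωB97M-V/def2-TZVP//B3LYP-D3(BJ)/def2-SVP. Counted like that, the barrier in electronic energy above the separated molecules at ωB97M-V/def2-TZVP//B3LYP-D3(BJ)/def2-SVP in the gas phase on the substituted carbon to carbonyl carbon path, 17.6 kcal/mol, and that on the unsubstituted carbon to carbonyl carbon path, 16.7 kcal/mol, are about the same. Expressed as one gap, the barrier in electronic energy above the separated molecules at ωB97M-V/def2-TZVP//B3LYP-D3(BJ)/def2-SVP in the gas phase of the unsubstituted carbon to carbonyl carbon path and that of the substituted carbon to carbonyl carbon path lie 0.9 kcal/mol apart, which counts as about the same. Back to your question: the unsubstituted carbon to carbonyl carbon path and the substituted carbon to carbonyl carbon path lie too close to name a winner.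

Now let us look inside the transition states, one question at a time. In the pairing of C5 with C2, which new bond has come further? At the transition state of the unsubstituted carbon to carbonyl carbon path, C4-C9 is less advanced than C5-C2. And in the pairing of C5 with C9? At the transition state of the substituted carbon to carbonyl carbon path, C4-C2 is less advanced than C5-C9.

Where along the way do these structures stand? The transition state is early in both paths. How do the two paths compare in the progress of their forming bonds? The two paths are about the same in the mean share of their change in bond order that the two forming bonds have made and the synchronicity, all at the transition state.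

What about the products? The reaction energy in electronic energy between the separate, relaxed molecules of the two sides at ωB97M-V/def2-TZVP//B3LYP-D3(BJ)/def2-SVP in the gas phase on the substituted carbon to carbonyl carbon path, -57.0 kcal/mol, and that on the unsubstituted carbon to carbonyl carbon path, -56.5 kcal/mol, are about the same.

Last come two further barrier values for you to set beside the earlier pair. The pairing of C5 with C2 has a 9.7 kcal/mol barrier in electronic energy above the separated molecules at B3LYP-D3(BJ)/def2-SVP in the gas phase on the unsubstituted carbon to carbonyl carbon path. The pairing of C5 with C9 has a 10.7 kcal/mol barrier in electronic energy above the separated molecules at B3LYP-D3(BJ)/def2-SVP in the gas phase on the substituted carbon to carbonyl carbon path.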